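`C[C:4](C)=[NH:2].N[CH:1](N)O`

The bonds to be made are C1-C4 and H1-N2, the bond to be broken is C1-H1, and C4-N2 changes its order, in `C[C:4](C)=[NH:2].N[CH:1](N)O>>C[C:4](C)([NH2:2])[C:1](N)(N)O`. In this step, as in every member of its class, a carbon-carbon bond forms, a hydrogen-nitrogen bond forms, a carbon-hydrogen bond breaks and a carbon-nitrogen double bond becomes a single bond; the members are steps that start from two molecules, all from a public data set and recomputed here. The class takes in which changing bonds share an atom and leaves out all else in a structure; in size the members go up to 10 non-hydrogen atoms.

One partner is an imine, `C[C:4](C)=[NH:2]`. Its C4 carries two methyl groups and a double bond to N2, and N2 carries one hydrogen. The other partner is diaminomethanol, `N[CH:1](N)O`. Its C1 carries two amino groups, a hydroxyl group and H1, the one hydrogen on that carbon. Each partner has four non-hydrogen atoms. In a single step H1 passes from C1 to N2 and C1 attaches to C4, and C4-N2 drops to a single bond. At the saddle point the reacting atoms form a ring of four atoms, running from C1 to C4, on to N2, on to H1 and back to C1. The product, `C[C:4](C)([NH2:2])[C:1](N)(N)O`, has eight non-hydrogen atoms, and the new C1-C4 bond joins two carbons that carry no hydrogen. C4 now bears two methyl groups, C1 and the amino group of N2, and C1 bears two amino groups, the hydroxyl group and C4.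

Gas phase, electronic energies, barriers from the separated molecules; the geometries come from B3LYP-D3(BJ)/def2-SVP. -7.1 kcal/mol: by so much this step's barrier moves from B3LYP/def2-SVP, 82.4 kcal/mol, to B3LYP-D3(BJ)/def2-SVP, 75.3 kcal/mol. Among the 76 steps of its class computed alike the median move is -4.4 kcal/mol; between -6.0 kcal/mol and -3.3 kcal/mol lie eight of ten: this step lies under the lower end of that span. Take the barrier at B3LYP/def2-SVP of a next step computed alike and add the median of its class; the barrier at B3LYP-D3(BJ)/def2-SVP should lie within 1.6 kcal/mol of that: the sum lay that near in eight of ten or more of the steps counted. This step's own barriers, 82.4 kcal/mol at B3LYP/def2-SVP and 75.3 kcal/mol at B3LYP-D3(BJ)/def2-SVP, differ by 7.1 kcal/mol; adding the median gives 78.0 kcal/mol and leaves 2.7 kcal/mol: outside the allowance. This step belongs to the 76 steps counted.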